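`C[C:2](=O)[C@:9]1(C)[CH:8]=[CH:3][C:5](C(F)(F)F)=[CH:4]1`

C2-C8 has to be made and C2-C9 has to be broken in `C[C:2](=O)[C@:9]1(C)[CH:8]=[CH:3][C:5](C(F)(F)F)=[CH:4]1>>C[C:2](=O)[C@H:8]1[C:9](C)=[CH:4][C:5](C(F)(F)F)=[CH:3]1`: which other bonds change with them, and how high is the barrier of this step?

As drawn, from left to right, this step is a [1,5]-sigmatropic shift of an acyl group around a cyclopentadiene ring.

The reactant has a ring of five carbons, C9, C8, C3, C5 and C4 in that order. C9 is the one saturated ring atom and the stereocentre of the molecule. It bears a methyl group and an acetyl group, the latter joined through its carbonyl carbon C2, and its two ring neighbours are C8 and C4. A double bond joins C8 to C3, a second joins C5 to C4, and a single bond joins C3 to C5. C8, C3 and C4 each bear one hydrogen, and C5 bears the trifluoromethyl group. C4 stands between C9 and C5 in the ring.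

The acetyl group starts on C9 and ends on C8, the ring neighbour of C9. C2-C9 breaks and C2-C8 forms in the same step. C2 keeps its methyl group and its oxygen, and the double bond between C2 and that oxygen is drawn in both structures. The double bonds of the ring change places in the same step. C8-C3 drops to a single bond, and C5-C4 drops to a single bond. C9-C4 rises to a double bond, and C3-C5 rises to a double bond. The five ring carbons stay joined in the same order, and every hydrogen stays on its carbon.

The product is again a cyclopentadiene, with C8 as its saturated ring atom and new stereocentre, bearing the acetyl group and a hydrogen, while the new double bonds join C9, with its methyl group, to C4, and C5, with its trifluoromethyl group, to C3.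

In this class one molecule passes through the saddle point; level, geometries and harmonic frequencies: B3LYP-D3(BJ)/def2-SVP; an ideal gas, 298.15 K, 1 atm; barriers count from the reactant at its lowest located minimum. The Gibbs free energy of activation is the electronic barrier plus the changes in zero-point energy and thermal enthalpy, plus the entropy term, which is minus the temperature times the change in entropy. In electronic energy 17.4 kcal/mol, in free energy 17.7 kcal/mol: this reaction's correction comes to +0.3 kcal/mol. One molecule keeps its translation and nearly all its rotation: the entropy term alone comes to +1.3 kcal/mol. Four in five of 145 counted reactions of the class show a correction from -1.4 kcal/mol to +0.1 kcal/mol, median -0.6 kcal/mol; here it lies over that range. Among these reactions a correction of -0.6 kcal/mol brought the electronic barrier to the one in free energy, within a margin of 0.8 kcal/mol, in at least four cases in five. For this reaction the median correction gives 16.8 kcal/mol, the computed barrier 17.7 kcal/mol: a gap of 0.9 kcal/mol, outside the margin.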